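`N#Cc1cccc([C:6]2=[CH:9][CH2:8][S:4][CH:2]=[CH:7]2)c1`

Question: when S4-C8 breaks in `N#Cc1cccc([C:6]2=[CH:9][CH2:8][S:4][CH:2]=[CH:7]2)c1>>N#Cc1cccc(/[C:6]([CH:9]=[CH2:8])=[CH:7]/[CH:2]=[S:4])c1`, which other bonds between the labelled atoms change, and how does the barrier of this step stand among the steps of its class?

The step drawn here, read from left to right, is a six-electron ring opening of a 2H-thiopyran, in which the bond from sulfur to the saturated ring carbon breaks, to an open-chain thiocarbonyl compound with a cis middle double bond.

The six-membered ring of the reactant runs C6, C9, C8, S4, C2, C7 and holds one sulfur and five carbons. Its two carbon-carbon double bonds, C9-C6 and C7-C2, are joined through the single bond C6-C7, and C8 is the methylene carbon between C9 and S4. C2, C7 and C9 each bear one hydrogen. C6 bears a benzene ring with a cyano group meta to the point of attachment. S4-C8 is the one bond that breaks, and no bond forms. With the ring open, S4-C2 rises to a double bond, C8-C9 rises to a double bond and C6-C7 rises to a double bond, whereas C9-C6 drops to a single bond and C7-C2 drops to a single bond. Sulfur now ends the chain as a thiocarbonyl group on C2, C8 is a methylene end, and C6 is a branch point bearing a vinyl group.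

Barriers from the reactant at its lowest located minimum, in electronic energy, in the gas phase, on geometries optimised at B3LYP-D3(BJ)/def2-SVP. This step's barrier is 23.4 kcal/mol at B3LYP/def2-SVP and 23.3 kcal/mol at B3LYP-D3(BJ)/def2-SVP: it moves by -0.1 kcal/mol. The median move among 290 steps of its class computed alike is +0.1 kcal/mol; between -0.1 kcal/mol and +0.5 kcal/mol fall eight of ten moves: this step lies at the lower edge of that span. The class's median move, +0.1 kcal/mol, is slight, and the allowance is what counts; take what B3LYP/def2-SVP gives for the barrier of a next step computed alike, add the class's median, and the result estimates the B3LYP-D3(BJ)/def2-SVP barrier within an allowance of 0.4 kcal/mol: eight of ten or more of the steps counted came within the allowance. By themselves this step's two barriers differ by 0.1 kcal/mol; after the median is added the sum, 23.5 kcal/mol, stands 0.2 kcal/mol away, within the allowance; on this step the median added makes the miss larger, not smaller. This step is one of the 290 steps counted. With the geometries unchanged, a better level, ωB97M-V/def2-TZVP, gives this step a barrier of 31.2 kcal/mol.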